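`[Au+:1]<-1(<-[C:2](C)#[C:5]1c1cn([C@H]2C(=C)[C@@H](O)[C@H](O2)CO)c(nc1[NH2:3])=O)<-[C:4]1N(C=CN1c1c(cccc1C)C)c1c(cccc1C)C>>[Au:1](<-[C:4]1N(C=CN1c1c(C)cccc1C)c1c(C)cccc1C)[C:5]1c2c(nc(n(c2)[C@H]2C([C@@H](O)[C@H](O2)CO)=C)=O)[NH2+:3][C:2]=1C`. The geometries and energies rest on OrbMol v2 (a neural network potential). Start at the sugar end: a five-membered ring with one ring oxygen, carrying a hydroxymethyl group, a hydroxyl group and an exocyclic methylene group. The ring carbon between the ring oxygen and the methylene-bearing carbon is bonded to a ring nitrogen of a six-membered pyrimidinone ring. That ring holds a carbonyl group, and further round it bears the amino nitrogen N3 on one carbon and the alkyne carbon C5 on the neighbouring carbon. C5 is triply bonded to C2, and C2 carries a methyl group. Au1 is held side-on by C5 and C2. In the starting complex Au1 holds a dixylyl imidazolylidene carbene. The complex is a cation with one charge, computed without a counterion. As drawn, C2-N3 forms while Au1-C2 breaks. The step is the attack of an ortho heteroatom on an aryl alkyne bound to gold. The end form holds a new five-membered ring of N3, C2, C5 and two carbons of the pyrimidinone, with Au1 on C5.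

How far has N3 come towards C2 at the saddle point, and how far has Au1 left C2? C2-N3 is 2.21 Å at the transition state and 1.53 Å after the step. At the transition state Au1-C2 stands at 2.84 Å; it is 2.23 Å before the step and 3.11 Å after the step. Does Au1 stay on C5? Au1-C5 stands at 2.07 Å in the transition state, against 2.25 Å before the step and 2.04 Å after the step. What becomes of the alkyne? Before the step C5-C2 is 1.23 Å, at the saddle point 1.27 Å, after the step 1.34 Å. How do the angles at C5 and at Au1 move? The angle Au1-C5-C2 moves from 73° through 114° in the transition state to 133°. The angle C4-Au1-C5 runs from 172° in the transition state to 171° after the step.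

What does the passage cost? OrbMol v2 was fitted to ωB97M-V/def2-TZVPD; a small network taught at that level on similar steps corrected the electronic energies. The electronic energies hold no zero-point energy. Barriers are counted from the starting form, in gas-phase electronic energy, unless noted. The step has a barrier of 21.7 kcal/mol in electronic energy. One initial conformer underlies the barrier. The step ends 4.2 kcal/mol above its start in electronic energy. The end form has an activation barrier of 17.5 kcal/mol in electronic energy for the way back. The correction enters the electronic energy only, and the thermal terms are the potential's own. The step carries 24.1 kcal/mol as the free energy of activation at 298 K and one atmosphere (low modes treated after Grimme). In free energy at 298 K the end lies at 9.3 kcal/mol against the start.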